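`CC(=O)[CH:1]=[N+:5]=[N-:6].c1coc([C:4]#[CH:2])n1`

In the diazo partner the acetyl group sits directly on C1, which also carries one hydrogen and is drawn with a double bond to N5; N5 bears the formal positive charge and is joined to the terminal N6, which bears the formal negative charge. In the alkyne the triple bond joins C2, a terminal carbon with one hydrogen, to C4, and C4 carries the oxazole ring through the ring carbon that stands between the ring oxygen and the ring nitrogen. One reacting carbon of the diazo unit thus holds the acetyl group, and one alkyne carbon holds the oxazole ring. The reaction as drawn is `CC(=O)[CH:1]=[N+:5]=[N-:6].c1coc([C:4]#[CH:2])n1>>CC(=O)[C@@H:1]1[N:5]=[N:6][C:4](c2ncco2)=[CH:2]1`. As drawn, from left to right, this step is a 1,3-dipolar cycloaddition of a diazo compound to an alkyne. Two bonds form, C1-C2 and N6-C4, so C1, N5, N6, C4 and C2 close into a ring of five atoms. In the product C2 stands in that ring between C1, with its acetyl group and hydrogen, and C4, with its oxazole ring. C1-N5 drops to a single bond, and C2-C4 is drawn there as a double bond. Following these changes along the path takes two conventions. Unless something else is named, an energy here is an electronic energy at B3LYP-D3(BJ)/def2-SVP in the gas phase, and a barrier is counted from the complex of the two partners. By bond order is meant the Wiberg bond order in the IAO basis, by charge the IAO charge.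

The atoms to look at are the two pairs that the new bonds join, C1 with C2 and N6 with C4. At 2% of the stretch of the path in which the bonds change the electronic energy at B3LYP-D3(BJ)/def2-SVP in the gas phase is 13.8 kcal/mol above the complex of the two partners, with C1-C2 at 2.53 Å (bond order 0.07), N6-C4 at 2.65 Å (0.05). Where does the transition state lie? The transition state comes at 31% of the stretch of the path in which the bonds change. How high is the barrier there? The calculation gives a barrier in electronic energy above the complex of the two partners at B3LYP-D3(BJ)/def2-SVP in the gas phase that comes to 21.8 kcal/mol. Beside it stands a barrier in electronic energy above the complex of the two partners at ωB97M-V/def2-TZVP//B3LYP-D3(BJ)/def2-SVP in the gas phase that comes to 23.0 kcal/mol. How far have the bond changes come at the transition state? Judged by how far the bond changes have come at the transition state, 28% on average (under 40% early, over 60% late), the transition state is early; the per cent of the stretch says where it lies on the way, which is another measure.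

Do C1-C2 and N6-C4 change together or one after the other? Along the path C1-C2 changes before N6-C4. The path runs in one stage. At which places in the stretch are the two new bonds half changed? C1-C2 is half changed at 41% of the stretch of the path in which the bonds change, and N6-C4 is half changed at 57% of that stretch.

Next, C1-C2 and N6-C4 are the bonds to look at again. At 77% of the stretch of the path in which the bonds change the electronic energy at B3LYP-D3(BJ)/def2-SVP in the gas phase is 11.4 kcal/mol below the complex of the two partners, with C1-C2 at 1.58 Å (bond order 0.95), N6-C4 at 1.88 Å (0.75). At 77% of that stretch the path is not yet at its end: the energy there lies 28.4 kcal/mol above the minimum at the product end of the path. The step has a reaction energy of -39.8 kcal/mol in electronic energy between the minima at the two ends of the path at B3LYP-D3(BJ)/def2-SVP in the gas phase.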